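`C[C:2]#[N+:9][N-:8]c1ccccc1.CO[C:3]#[C:5]C`

Two new bonds have to be made here: C2-C3 forms and N8-C5 forms. Nothing is cut outright. On the way, C2-N9, drawn as a triple bond in `C[C:2]#[N+:9][N-:8]c1ccccc1`, and C3-C5, the triple bond of `CO[C:3]#[C:5]C`, each give up part of their multiple bonding. C2 carries a methyl group and N8 the phenyl ring; C3 carries the methoxy group and C5 a methyl group. C2 and N8 are joined through N9, and C3 is joined to C5, so a ring closes, and the product `CO[c:3]1[c:2](C)[n:9][n:8](-c2ccccc2)[c:5]1C` has a five-membered ring.

How high is the climb to the saddle point of this step? And does the answer depend on which kind of energy is quoted? One saddle point can carry several correct numbers, and a reader who wants to compare them has to know what each one is.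

A convention comes before any number: barriers are counted from the complex of the two partners; unless something else is named they are given in electronic energy, in the gas phase, at ωB97M-V/def2-TZVP//B3LYP-D3(BJ)/def2-SVP. On that footing the calculation finds a barrier of 14.7 kcal/mol in electronic energy above the complex of the two partners at ωB97M-V/def2-TZVP//B3LYP-D3(BJ)/def2-SVP in the gas phase.

The next layer is the vibrational energy that the molecules keep even at rest. With it included, the step has a barrier of 14.2 kcal/mol in electronic energy with zero-point energy above the complex of the two partners at ωB97M-V/def2-TZVP//B3LYP-D3(BJ)/def2-SVP in the gas phase. As for the size of this correction, going from electronic energy to electronic energy with zero-point energy at B3LYP-D3(BJ)/def2-SVP in the gas phase moves the barrier, counted from the complex of the two partners, by 0.4 kcal/mol, which counts as about the same.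

Then comes the heat content. The enthalpy of activation is the difference in heat content between the saddle point and the starting point, thermal energy at the chosen temperature included. For this step the computed value is a barrier of 13.4 kcal/mol in enthalpy above the complex of the two partners at ωB97M-V/def2-TZVP//B3LYP-D3(BJ)/def2-SVP in the gas phase, and going from electronic energy to enthalpy at B3LYP-D3(BJ)/def2-SVP in the gas phase lowers the barrier, counted from the complex of the two partners, by 1.2 kcal/mol.

What does the free energy do? Going from electronic energy to free energy (harmonic, 1 atm) at B3LYP-D3(BJ)/def2-SVP in the gas phase moves the barrier, counted from the complex of the two partners, by 1.0 kcal/mol, which counts as about the same. The soft vibrations can be handled in another way, and that treatment yields a barrier of 15.2 kcal/mol in free energy (low modes after Grimme, 1 atm) above the complex of the two partners at ωB97M-V/def2-TZVP//B3LYP-D3(BJ)/def2-SVP in the gas phase. Does the standard state matter for a barrier counted from a complex? With the soft vibrations still treated that way, the other standard state leaves a barrier of 15.2 kcal/mol in free energy (low modes after Grimme, 1 M) above the complex of the two partners at ωB97M-V/def2-TZVP//B3LYP-D3(BJ)/def2-SVP in the gas phase. In the plain harmonic treatment, the number to quote for this ring closure is a barrier of 15.6 kcal/mol in free energy (harmonic, 1 atm) above the complex of the two partners at ωB97M-V/def2-TZVP//B3LYP-D3(BJ)/def2-SVP in the gas phase.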